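The step `CC(C)(C)C=[C:1]=[O:6].O=[C:4]=[CH:8]C(F)(F)F>>CC(C)(C)/C=[C:1]1\[O:6][C:4](=O)[C@H:8]1C(F)(F)F` has to make two bonds, C8-C1 and C4-O6. C8-C4 drops to a single bond, and C1-O6 drops to a single bond as well. The trifluoromethyl group stands on C8. The product holds a four-membered ring with an exocyclic double bond to the carbon that bears the tert-butyl group. The step drawn here, read from left to right, is a [2+2] cycloaddition of two ketenes to a 4-alkylidene beta-lactone (the diketene type).

How high is the saddle point between these two ends? Above what is its height counted, and in which kind of energy? Several numbers belong to one and the same saddle point. The level is ωB97M-V/def2-TZVP//B3LYP-D3(BJ)/def2-SVP in the gas phase and the energies are given in electronic energy, unless something else is named; a barrier is counted from the separated molecules.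

For the bare electronic energy, the calculation finds a barrier in electronic energy above the separated molecules at ωB97M-V/def2-TZVP//B3LYP-D3(BJ)/def2-SVP in the gas phase that comes to 26.8 kcal/mol. Next comes a barrier in electronic energy with zero-point energy above the separated molecules at ωB97M-V/def2-TZVP//B3LYP-D3(BJ)/def2-SVP in the gas phase that comes to 27.9 kcal/mol. The enthalpy appears as a barrier in enthalpy above the separated molecules at ωB97M-V/def2-TZVP//B3LYP-D3(BJ)/def2-SVP in the gas phase that comes to 27.5 kcal/mol.

The free energy of activation is the free energy of the transition state minus that of the starting point, the quantity that enters the rate constant of the step. The harmonic treatment yields a barrier in free energy (harmonic, 1 atm) above the separated molecules at ωB97M-V/def2-TZVP//B3LYP-D3(BJ)/def2-SVP in the gas phase that comes to 40.6 kcal/mol. With the low modes after Grimme, the computed value is a barrier in free energy (low modes after Grimme, 1 atm) above the separated molecules at ωB97M-V/def2-TZVP//B3LYP-D3(BJ)/def2-SVP in the gas phase that comes to 41.6 kcal/mol. A change of standard state then brings a barrier in free energy (harmonic, 1 M) above the separated molecules at ωB97M-V/def2-TZVP//B3LYP-D3(BJ)/def2-SVP in the gas phase that comes to 38.7 kcal/mol. With the low modes after Grimme in that standard state, the step has a barrier in free energy (low modes after Grimme, 1 M) above the separated molecules at ωB97M-V/def2-TZVP//B3LYP-D3(BJ)/def2-SVP in the gas phase that comes to 39.7 kcal/mol.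

All of these count from the separated molecules. From where else can the count begin? The bare electronic energy gives a barrier in electronic energy above the complex of the two partners at ωB97M-V/def2-TZVP//B3LYP-D3(BJ)/def2-SVP in the gas phase that comes to 31.4 kcal/mol. The enthalpy, from the same zero, appears as a barrier in enthalpy above the complex of the two partners at ωB97M-V/def2-TZVP//B3LYP-D3(BJ)/def2-SVP in the gas phase that comes to 30.8 kcal/mol. For the free energy with the low modes after Grimme, the complex as zero gives a barrier in free energy (low modes after Grimme, 1 M) above the complex of the two partners at ωB97M-V/def2-TZVP//B3LYP-D3(BJ)/def2-SVP in the gas phase that comes to 33.1 kcal/mol.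

How far apart do the two zeros lie? Counted from the complex of the two partners the barrier in electronic energy at B3LYP-D3(BJ)/def2-SVP in the gas phase is 6.9 kcal/mol higher than counted from the separated molecules. Keep basis-set superposition in mind: with a double-zeta basis, partners that sit close use each other's basis functions, so the complex and the saddle point both come out a few kcal/mol too low relative to the separated molecules.

Where does the step lead? The path shows a -21.6 kcal/mol reaction energy in electronic energy between the minima at the two ends of the path at B3LYP-D3(BJ)/def2-SVP in the gas phase. The step has a -22.9 kcal/mol reaction energy in electronic energy between the minima at the two ends of the path at ωB97M-V/def2-TZVP//B3LYP-D3(BJ)/def2-SVP in the gas phase.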